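`C[N+:8](=[CH2:6])[N-:1]C(=O)C(F)(F)F.CO/[CH:3]=[CH:2]/C>>CO[C@H:3]1[CH2:6][N:8](C)[N:1](C(=O)C(F)(F)F)[C@@H:2]1C`

`C[N+:8](=[CH2:6])[N-:1]C(=O)C(F)(F)F.CC/[CH:3]=[CH:2]/C>>CC[C@H:3]1[CH2:6][N:8](C)[N:1](C(=O)C(F)(F)F)[C@@H:2]1C`

The two reactions drawn here belong to one class: read from left to right, each is a 1,3-dipolar cycloaddition of an azomethine imine to an alkene.

A single group separates the methoxy member from the ethyl member: the substituent on C3 of the alkene, which is a methoxy group in the one and an ethyl group in the other. It sits directly on C3, an atom that gains a new bond in the reaction. In the methoxy member an oxygen is attached to C3, and in the ethyl member a methylene carbon stands at that position. The remainder of the alkene is common to both: C3 is double-bonded to C2, C2 carries a methyl group, and this methyl group and the varied group are drawn trans across the double bond.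

The dipole is also common to both members. Its methylene carbon C6 is double-bonded to N8, N8 carries a methyl group and the positive formal charge, and N1 carries the negative formal charge and a trifluoroacetyl group.

In both reactions C6-C3 forms and N1-C2 forms. C6-N8 drops to a single bond, and C3-C2 drops to a single bond.

Each product is a neutral pyrazolidine, a saturated five-membered ring of two adjacent nitrogens and three carbons. Around this ring, N1 keeps the trifluoroacetyl group, N8 and C2 keep their methyl groups, and C6 is the ring methylene.

The energies in both media rest on the geometries optimised in the gas phase; the zero of both barriers is the separated molecules; the numbers compared are electronic energies at B3LYP-D3(BJ)/def2-SVP; at 1.0 kcal/mol or less a gap counts as too close to call.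

The barriers in the gas phase are 7.0 kcal/mol for the methoxy member and 4.2 kcal/mol for the ethyl member; between the two lies a gap of 2.8 kcal/mol, the ethyl member being the lower.

In a conductor-like polarizable continuum model of toluene the barrier is 8.6 kcal/mol for the methoxy member and 5.5 kcal/mol for the ethyl member; the gap is 3.1 kcal/mol, and the lower barrier is the ethyl member's.

The barriers move by +1.6 kcal/mol for the methoxy member and by +1.3 kcal/mol for the ethyl member between the gas phase and the conductor-like model of toluene; taken as the ethyl member's barrier less the methoxy member's, the gap is -2.8 kcal/mol in the gas phase and -3.1 kcal/mol in the conductor-like model of toluene, a move of 0.3 kcal/mol.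

Taking the counted pairs of the class together, 94 pairs of 113 reactions, 2.1 kcal/mol is the median size of a barrier's move and 0.4 kcal/mol that of a gap's; eight of ten gaps move by 0.7 kcal/mol or less; the order that is called in the gas phase, in 63 pairs, stands in the conductor-like model of toluene in 63, is turned round in none and is too close to call in none; this pair is among those counted.

If a further pair of this class is in question, the gap in the gas phase carries over to the conductor-like model of toluene as it is, within 0.7 kcal/mol in eight cases of ten; against a gap's 0.4 kcal/mol, a barrier's own median move is 2.1 kcal/mol: twice as much or more; these numbers are on the change of medium alone, not on how true the continuum model is.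

Here the gap moves by 0.3 kcal/mol, which is within the allowance of 0.7 kcal/mol; the order of the two holds, with the ethyl member the lower in the gas phase as in the conductor-like model of toluene.

How often such an estimate holds was counted on some computed cases of the class; for further cases it may hold less often.

The gas-phase barriers are better taken from ωB97M-V/def2-TZVP, which on the same geometries gives 14.3 kcal/mol for the methoxy member and 11.0 kcal/mol for the ethyl member.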